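A: The forecaster thought of the nitrogen lone pair at once on seeing `C1CCC(CC[N:5](Cc2cc(O)c3c(cccc3)c2)CCCC)CCC1.[CH3:1][Cl:8]>>CCCC[N@@+:5](CCC1CCCCCC1)(Cc1cc(O)c2ccccc2c1)[CH3:1].[Cl-:8]`: N5 should attack C1 from the back side, and chloride should leave in that single act.

B: What is drawn around N5?

A: It carries a butyl chain, a cycloheptylethyl chain and a naphthylmethyl group, and that naphthalene ring bears a hydroxyl group. N5-C1 forms and C1-Cl8 breaks. In the product, N5 carries four carbon groups and a positive charge, and chloride stands apart as an anion. In kind, the step is a displacement of halide from an alkyl halide by a tertiary amine.

B: What did the forecaster make of those charges?

A: The forecaster reasoned that two neutral partners would give a separated charge pair. It expected nothing to ease those charges, and it concluded that the step should be strongly uphill. It pictured a late transition state. It also expected chloride to be largely gone before the new bond carried much load.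

B: And the three groups on N5?

A: The forecaster argued that the large framework would spread the positive charge and ease the barrier. It expected those groups to obstruct the approach to N5 and push the forming bond somewhat longer. It thought the penalty would be modest, since the electrophile was only a methyl group.

B: What did it commit to for the two changing bonds?

A: It expected C1-Cl8 to be stretched well beyond its normal length. It expected N5-C1 to be only moderately longer than a finished bond to a quaternary nitrogen.

B: Now the calculation. What stands behind its numbers?

A: The energies and structures were produced by OrbMol v2, which is a neural network potential. The measure is gas-phase electronic energy, from the partners' complex, except where stated.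

B: How high is the barrier?

A: The computation shows a 33.2 kcal/mol barrier. The blind forecast of 26.0 kcal/mol for the barrier proved 7.2 kcal/mol too low. The barrier rests on a single initial conformer.

B: How do the two bonds stand at the transition state?

A: GFN2-xTB supplied charges and Wiberg bond orders. The computed structure has an N5-C1 bond order of 0.41 at the transition state and a C1-Cl8 bond order of 0.50. The loss of chloride and the growth of the new bond are more nearly in step than the forecaster expected.

B: And the charge on the two partners?

A: The substrate has given up charge at the saddle point, and the chloromethane has taken up charge at the transition state.

B: Now the lengths. Take N5-C1 next.

A: The product has N5-C1 at 1.50 Å at the product end. The saddle point has N5-C1 measuring 1.99 Å in the transition structure, and the guess of 1.98 Å for N5-C1 lay 0.01 Å too short.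

B: And the bond to chlorine?

A: The reactant has C1-Cl8 measuring 1.79 Å at the reactant end of the path. The saddle point has a C1-Cl8 distance of 2.34 Å in the transition state, and the forecast of 2.42 Å for C1-Cl8 proved 0.08 Å too long. The potential aims to copy ωB97M-V in def2-TZVPD.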